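`CO[B:2](OC)[C@@H:1]1[CH:3]=[CH:8][CH:6]=[C:4]1C(F)F>>CO[B:2](OC)[C@H:3]1[CH:1]=[C:4](C(F)F)[CH:6]=[CH:8]1`

`CO[B:2](OC)[C@H:1]1[CH:3]=[CH:8][CH:6]=[C:4]1c1ccncc1>>CO[B:2](OC)[C@@H:3]1[CH:1]=[C:4](c2ccncc2)[CH:6]=[CH:8]1`

As drawn, from left to right, either reaction is a [1,5]-sigmatropic shift of a boryl group around a cyclopentadiene ring.

What stays the same in both reactions: the ring, the boron and the bonds that change. Each reactant is a cyclopentadiene, a five-membered carbon ring with two double bonds and one saturated carbon, and that saturated carbon holds one hydrogen and a dimethoxyboryl group. Walking round the ring, for my own reference: C1, C3, C8, C6, C4, then back to C1. C1 is the saturated carbon, and B2 is the boron on it.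

In both reactions B2-C3 forms and B2-C1 breaks, so the boron ends up on the ring neighbour of its old carbon. C1-C4 rises to a double bond, C8-C6 rises to a double bond, C3-C8 drops to a single bond, and C6-C4 drops to a single bond.

The one changed group sits on C4. The difluoromethyl member has a carbon with two fluorines and one hydrogen there. The 4-pyridyl member has a six-membered ring with one nitrogen, joined through the carbon opposite that nitrogen. C4 is bonded directly to C1, the atom that gives up the boron, and it lies two ring bonds from C3, the atom that takes the boron up.

Each product is an isomer of its reactant: a cyclopentadiene with the boryl group on saturated C3 and the changed group still on C4, now doubly bonded to C1.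

Two barriers that lie 1.0 kcal/mol or less apart count as too close to call; the two barriers have one kind of zero: the reactant at its lowest located minimum; the numbers compared are barriers at B3LYP-D3(BJ)/def2-SVP in the gas phase; both kinds of energy rest on the geometries computed at B3LYP-D3(BJ)/def2-SVP, and the harmonic frequencies are computed there too; 298.15 K and 1 atm, ideal gas, are the conditions of the free energies.

The difluoromethyl member's barrier stands at 17.2 kcal/mol and the 4-pyridyl member's at 14.8 kcal/mol in electronic energy, a gap of 2.4 kcal/mol with the 4-pyridyl member as the lower.

In free energy, the difluoromethyl member has a barrier of 17.0 kcal/mol and the 4-pyridyl member one of 14.6 kcal/mol; between the two lies a gap of 2.4 kcal/mol, the 4-pyridyl member being the lower.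

With the change of the kind of energy the difluoromethyl member's barrier moves by -0.2 kcal/mol and the 4-pyridyl member's by -0.2 kcal/mol; the gap, the 4-pyridyl member's barrier less the difluoromethyl member's, stays at -2.4 kcal/mol: no move, to the tenth.

Among 71 counted pairs that 53 reactions of the class form, a gap moves by 0.3 kcal/mol in the median where a barrier moves by 0.6 kcal/mol (sizes alone), and by 0.7 kcal/mol or less in eight pairs of ten; where the gap is called in electronic energy, in 45 pairs, the order holds in free energy in 36, turns in none and is too close to call in 9; the count holds this pair too.

Where a further pair of the class comes in, the gap in electronic energy stands for the gap in free energy, give or take 0.7 kcal/mol in eight cases of ten; against a gap's 0.3 kcal/mol, a barrier's own median move is 0.6 kcal/mol: twice as much or more; none of these numbers says how accurate the harmonic treatment is.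

This pair's gap moves by 0.0 kcal/mol, within the 0.7 kcal/mol that eight of ten keep; and the order stands: the lower barrier is the 4-pyridyl member's in electronic energy and in free energy.

How often such an estimate holds was counted on some computed cases of the class; for further cases it may hold less often.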